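`CC(C)[CH:2]=[C:7]=O.C[C:3]1=[CH:4]C1`

Bonds on the list for this one: C2-C3 and C7-C4 to make, C2-C7 and C4-C3 to reduce from double to single, in `CC(C)[CH:2]=[C:7]=O.C[C:3]1=[CH:4]C1>>CC(C)[C@@H:2]1[C:7](=O)[C@@H:4]2C[C@:3]12C`. As drawn, from left to right, this step is a [2+2] cycloaddition of a ketene with an alkene to a cyclobutanone. The ketene is `CC(C)[CH:2]=[C:7]=O`: C2 is doubly bonded to C7, and C7 is doubly bonded to oxygen. C2 carries one hydrogen and an isopropyl group. C7 carries nothing beyond its two double bonds. The alkene is `C[C:3]1=[CH:4]C1`, a three-membered ring of C3, C4 and a methylene carbon, with the double bond C4-C3 inside the ring. C3 carries a methyl group and C4 carries one hydrogen. The methylene carbon is bonded to both of them and stands on neither list of changes.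

Now the pairing, as drawn. C2, the ketene end with the isopropyl group, bonds to C3, the alkene carbon with the methyl group: C2-C3 forms. C7, the middle carbon of the ketene, bonds to C4, the alkene carbon with the hydrogen: C7-C4 forms. C2-C7 drops to a single bond. C4-C3 drops to a single bond as well. The carbon-oxygen double bond at C7 stays as drawn.

What is new in `CC(C)[C@@H:2]1[C:7](=O)[C@@H:4]2C[C@@:3]21C` is a four-membered ring of C2, C7, C4 and C3, with a ketone at C7. This ring shares the C4-C3 edge with the three-membered ring of the alkene. C2 now bears isopropyl and hydrogen, C3 bears methyl, C4 bears hydrogen, and the drawn product has a defined configuration at all three.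

In this class two molecules meet at the saddle point; level, geometries and harmonic frequencies: B3LYP-D3(BJ)/def2-SVP, gas phase; both barriers count from the separated molecules. Added here is the change in zero-point energy, the energy that a molecule's vibrations keep even at absolute zero. In electronic energy 10.9 kcal/mol, with zero-point energy 11.9 kcal/mol: this reaction's correction comes to +1.0 kcal/mol. Over 86 counted reactions of the class: a median of +1.4 kcal/mol, +0.9 kcal/mol to +1.9 kcal/mol for four in five. Among these reactions a correction of +1.4 kcal/mol brought the electronic barrier to the one with zero-point energy, within a margin of 0.5 kcal/mol, in at least four cases in five. Here: 10.9 kcal/mol plus 1.4 kcal/mol makes 12.3 kcal/mol, against 11.9 kcal/mol computed: 0.4 kcal/mol apart, inside the margin.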